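Exam question: what is meant by the barrier of the step `C1C(CCN(c2ncnc(OC)c2)C1)[N:5](Cc1ccc(cc1)C#N)C.C[CH2:4][Br:1]>>COc1cc(N2CCC([N@+:5](C)(Cc3ccc(C#N)cc3)[CH2:4]C)CC2)ncn1.[Br-:1]`, and what numbers does it take?

N5-C4 forms and C4-Br1 breaks. N5 is the amine nitrogen of the substrate; it carries a methyl group, a benzyl group with a cyano group at the para position, and a carbon of a six-membered ring whose own nitrogen bears the methoxypyrimidine. C4 is the methylene carbon of the bromoethane, bonded to a methyl group and to Br1. In the product N5 carries four carbon groups and a formal positive charge, and Br1 is a bromide ion. In kind, the step is a displacement of halide from an alkyl halide by a tertiary amine.

One saddle point lies between these two sides. How high does it stand? How does that number change with the kind of energy? And how does it change with the zero of the count?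

For the height of the saddle point, note that gas-phase electronic energy is meant, measured from the separated molecules, except where stated. OrbMol v2 (a neural network potential) produced both geometries and energies. This step has a barrier of 29.8 kcal/mol in electronic energy above the separate molecules. The path started from one starting conformer.

Now the kind of energy. In the treatment of low modes after Grimme, each vibration's entropy lies between that of a harmonic oscillator and that of a free rotor, and the softer the vibration, the closer it lies to the rotor, while zero-point energy and enthalpy stay harmonic. Turning to the next kind, free energy (low modes after Grimme, 1 atm and 298 K) instead of electronic energy lifts the barrier counted from the separated molecules by 15.4 kcal/mol. The step then has a barrier of 45.2 kcal/mol in free energy above the separated molecules.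

Next, the zero. Two partners leave a choice of zero for the count, and the separate molecules are one of the two. Counting from the partners' complex instead of the separate molecules adds 6.1 kcal/mol to the electronic barrier. That second count gives a barrier of 35.9 kcal/mol in electronic energy above the complex of the two partners. For free energy the same zero gives a barrier of 38.3 kcal/mol in free energy above the partners' complex. The potential mimics ωB97M-V with def2-TZVPD.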